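`Clc1ccc([C:5]#[N+:3][S-:9])cc1.C[C:2]#[CH:8]>>C[c:2]1[c:5](-c2ccc(Cl)cc2)[n:3][s:9][cH:8]1`

`Clc1ccc([C:5]#[N+:3][S-:9])cc1.Br[C:2]#[CH:8]>>Clc1ccc(-[c:5]2[n:3][s:9][cH:8][c:2]2Br)cc1`

Each of the two reactions drawn here, read from left to right, is a 1,3-dipolar cycloaddition of a nitrile sulfide to an alkyne.

One change separates the two drawings: the group on C2 of the alkyne is a methyl group in the methyl member and a bromine atom in the bromo member. The nitrile sulfide is the same molecule in both: a para-chlorophenyl ring on C5, C5 triply bonded to N3, N3 bonded to S9, with the positive formal charge on N3 and the negative one on S9. The alkyne is terminal: C2 is triply bonded to C8, and C8 carries a hydrogen. Two bonds form in both members, C5-C2 and S9-C8, and none breaks. C5-N3 and C2-C8 are drawn as triple bonds on the left and stand as ring bonds on the right. The changed group sits directly on a reacting atom: C2 gains the bond to C5. The ring that closes holds C5, N3, S9, C8 and C2, five atoms, with sulfur bonded to nitrogen. Each product is an isothiazole: the para-chlorophenyl ring stays on C5, the hydrogen stays on C8, and C2, next to C5, keeps the methyl group in the methyl member's product and the bromine atom in the bromo member's.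

A barrier means, for both members, the height above the separated molecules; the geometries come from the gas phase for both media; gaps of 1.0 kcal/mol or less are left uncalled; every barrier below is an electronic energy at B3LYP-D3(BJ)/def2-SVP.

For the methyl member the barrier in the gas phase is 9.9 kcal/mol, for the bromo member it is 7.6 kcal/mol: the two lie 2.3 kcal/mol apart, and the bromo member has the lower barrier.

In a conductor-like polarizable continuum model of toluene the barrier is 11.2 kcal/mol for the methyl member and 8.8 kcal/mol for the bromo member; the gap is 2.4 kcal/mol, and the lower barrier is the bromo member's.

The change from the gas phase to the conductor-like model of toluene moves the methyl member's barrier by +1.3 kcal/mol and the bromo member's by +1.2 kcal/mol; the gap, the bromo member's barrier less the methyl member's, goes from -2.3 kcal/mol to -2.4 kcal/mol: a move of 0.1 kcal/mol.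

For the 312 pairs counted in this class, which 247 reactions make up, by size, the median move is 1.2 kcal/mol for a barrier and 0.1 kcal/mol for a gap, and eight gaps of ten move by 0.3 kcal/mol or less; the order that is called in the gas phase, in 99 pairs, stands in the conductor-like model of toluene in 91, is turned round in none and is too close to call in 8; this pair is among those counted.

As for a further pair of this class, the gap in the gas phase carries over to the conductor-like model of toluene as it is, within 0.3 kcal/mol in eight cases of ten; a barrier by itself moves by 1.2 kcal/mol in the median, at least twice as far as a gap (0.1 kcal/mol); these numbers leave aside how near the continuum model comes to the truth.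

Here the gap moves by 0.1 kcal/mol, which is within the allowance of 0.3 kcal/mol; the bromo member has the lower barrier in the gas phase and in the conductor-like model of toluene alike: the order holds.

How often such an estimate holds was counted on some computed cases of the class; for further cases it may hold less often.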